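In `[BH3-:8][NH3+:7].COC(=O)OC[CH:5]=[O:3]>>[BH2:8][NH2:7].COC(=O)OC[CH2:5][OH:3]`, the bonds to be made are H7-O3 and H8-C5, and the bonds to be broken are H7-N7 and B8-H8. As drawn, from left to right, this step is a transfer of two hydrogens from an amine borane to a carbonyl group.

What does the hydrogen-giving molecule look like? It is ammonia borane, `[BH3-:8][NH3+:7]`. Boron B8 carries three hydrogens, H8 among them, and a formal negative charge. Nitrogen N7 carries three hydrogens, H7 among them, and a formal positive charge. B8 and N7 are bonded directly to each other.

What does the carbonyl molecule carry? It is an aldehyde, `COC(=O)OC[CH:5]=[O:3]`. Its carbonyl carbon C5 bears one hydrogen, a double bond to O3 and a methylene group. That methylene group is bonded to one oxygen of a carbonate group, and a second oxygen of that carbonate bears a methyl group. No bond of the carbonate group changes as drawn.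

Which hydrogen goes to which atom? H8 passes from B8 to C5, and H7 passes from N7 to O3. The two hydrogens start on neighbouring atoms of one molecule and arrive on neighbouring atoms of the other.

What is new in the products? C5-O3 drops to a single bond. In the alcohol `COC(=O)OC[CH2:5][OH:3]`, C5 bears two hydrogens, the former H8 one of them, and O3 bears the former H7. In the aminoborane `[BH2:8][NH2:7]`, B8 and N7 each bear two hydrogens, and neither atom has a formal charge.

On geometries from B3LYP-D3(BJ)/def2-SVP throughout: electronic energies in the gas phase, with barriers from the complex of the two partners. Counted from the separated molecules this step's barrier at B3LYP-D3(BJ)/def2-SVP is negative, -4.3 kcal/mol: the two first bind to a complex 14.7 kcal/mol below them, and the saddle point still lies below where they started; so the barriers here count from that complex. Keep basis-set superposition in mind: with a double-zeta basis, partners that sit close use each other's basis functions, so the complex and the saddle point both come out a few kcal/mol too low relative to the separated molecules.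

This step's barrier reads 10.4 kcal/mol at B3LYP-D3(BJ)/def2-SVP and 14.0 kcal/mol at ωB97M-V/def2-TZVP, a move by +3.6 kcal/mol. The 155 steps of its class computed alike show +3.4 kcal/mol in the median for that change, eight of ten between +2.4 kcal/mol and +4.3 kcal/mol: this step lies inside that span. A next step of this class computed alike: its barrier at B3LYP-D3(BJ)/def2-SVP plus the class's median, give or take 1.0 kcal/mol, is what to expect at ωB97M-V/def2-TZVP: it held in eight of ten or more of these steps. For this step the sum is 13.8 kcal/mol and the barrier at ωB97M-V/def2-TZVP 14.0 kcal/mol: 0.2 kcal/mol apart, within the allowance; taken as it is, the barrier at B3LYP-D3(BJ)/def2-SVP misses that at ωB97M-V/def2-TZVP by 3.6 kcal/mol; this step is one of the 155 steps counted.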